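Which bonds have to be made and broken, atom label by atom label, in `C1CC1/[CH:1]=[CH:3]/[CH:6]=[CH2:7].C[N:5]=[O:2]>>C[N:5]1[CH2:7][CH:6]=[CH:3][C@@H:1](C2CC2)[O:2]1`?

The step drawn here, read from left to right, is a hetero-Diels-Alder reaction of a diene with a heterodienophile.

What are the two molecules on the left? The diene `[CH2:7]=[CH:6]/[CH:3]=[CH:1]/C1CC1` is an open chain of four carbons, C1, C3, C6 and C7, with double bonds at C3-C1 and C7-C6 and a single bond at C6-C3. C7 is a methylene end. C1 carries one hydrogen and a cyclopropyl group, and the C3-C1 double bond is drawn trans. The heterodienophile `C[N:5]=[O:2]` is nitrosomethane: N5 carries a methyl group and is double-bonded to O2.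

What stands on the right? The product `C[N:5]1[CH2:7][CH:6]=[CH:3][C@@H:1](C2CC2)[O:2]1` is a single molecule with a ring of six atoms, running N5, C7, C6, C3, C1, O2 and back to N5.

Which bonds are new, and which change their order? C7-N5 forms between the methylene end and the nitrogen. C1-O2 forms between the substituted end of the diene and the oxygen. C7-C6 drops to a single bond. C3-C1 drops to a single bond. N5-O2 drops to a single bond. C6-C3 rises to a double bond.

What does the new ring carry at its reacting atoms? C1 has four different neighbours: hydrogen, the cyclopropyl group, O2 and C3. It is a stereocentre, drawn in one configuration.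

One set of geometries, optimised at B3LYP-D3(BJ)/def2-SVP, serves both levels; a reaction energy is the difference between the separate, relaxed molecules of the two sides; electronic energies in the gas phase are used throughout.

This step's reaction energy reads -35.0 kcal/mol at B3LYP-D3(BJ)/def2-SVP and -27.2 kcal/mol at B3LYP-D3(BJ)/def2-TZVP: a shift of +7.8 kcal/mol.

For this class (648 counted steps), the same change of level shifts the reaction energy by +6.6 kcal/mol in the median, by +4.2 kcal/mol to +7.8 kcal/mol in eight of ten; among those counted, this step lies at the upper end of that span.

Given a further step of the class, add 6.6 kcal/mol to its reaction energy at B3LYP-D3(BJ)/def2-SVP to estimate the one at B3LYP-D3(BJ)/def2-TZVP, allowing 2.4 kcal/mol (how far that span reaches from its median); the margin tells how well the one level can stand in for the other in this class, not how accurate either is.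

This step by the rule: -35.0 kcal/mol plus 6.6 kcal/mol comes to -28.4 kcal/mol; the value computed at B3LYP-D3(BJ)/def2-TZVP is -27.2 kcal/mol, a gap of 1.2 kcal/mol, inside the margin. This step's reaction energy is better taken from ωB97M-V/def2-TZVP, which on the same geometries gives -35.1 kcal/mol.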